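`C[Si](C)(C)[CH:8]=[N+:4]=[N-:6].C[C:2]#[C:1]c1ncco1`

The trimethylsilyl group sits on C8, the carbon of the diazo unit, which also bears a hydrogen and is bonded to N4, with N6 at the terminal end. The alkyne carries a methyl group on C2 and an oxazole ring on C1, attached through the ring carbon that lies between nitrogen and oxygen. The step as drawn is `C[Si](C)(C)[CH:8]=[N+:4]=[N-:6].C[C:2]#[C:1]c1ncco1>>C[Si](C)(C)[C@@H:8]1[N:4]=[N:6][C:2](C)=[C:1]1c1ncco1`. As drawn, from left to right, this step is a 1,3-dipolar cycloaddition of a diazo compound to an alkyne.

Two bonds form, C8-C1 and N6-C2. C8-N4 drops to a single bond, and C1-C2 is drawn triple on the left and double on the right. At the saddle point the reacting atoms form a ring of five atoms. The saddle point and the minima on both sides were optimised at B3LYP-D3(BJ)/def2-SVP, and every other level named here is a single point on those geometries. How high is the barrier at this one saddle point, and how far does the number differ from level to level? What do the same structures give for the reaction energy?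

Unless something else is named, an energy here is an electronic energy at B3LYP-D3(BJ)/def2-SVP in the gas phase and a barrier is counted from the complex of the two partners. On that footing, the calculation gives a 17.7 kcal/mol barrier at B3LYP-D3(BJ)/def2-SVP in the gas phase, in electronic energy, above the complex of the two partners. Among the single points, one stands at a 20.2 kcal/mol barrier at B3LYP/6-31G(d)//B3LYP-D3(BJ)/def2-SVP in the gas phase, in electronic energy, above the complex of the two partners. Another yields a 17.9 kcal/mol barrier at M06-2X/6-31G(d)//B3LYP-D3(BJ)/def2-SVP in the gas phase, in electronic energy, above the complex of the two partners. The same structures also yield a 20.4 kcal/mol barrier at M06-2X/def2-TZVP//B3LYP-D3(BJ)/def2-SVP in the gas phase, in electronic energy, above the complex of the two partners. The remaining single point comes to a 20.4 kcal/mol barrier at ωB97X-D/def2-SVP//B3LYP-D3(BJ)/def2-SVP in the gas phase, in electronic energy, above the complex of the two partners.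

Now the reaction energies. The geometry's own level gives a reaction energy of -51.1 kcal/mol at B3LYP-D3(BJ)/def2-SVP in the gas phase, in electronic energy, between the minima at the two ends of the path. The single points, in the same sequence, start with a reaction energy of -49.8 kcal/mol at B3LYP/6-31G(d)//B3LYP-D3(BJ)/def2-SVP in the gas phase, in electronic energy, between the minima at the two ends of the path. Next comes a reaction energy of -57.2 kcal/mol at M06-2X/6-31G(d)//B3LYP-D3(BJ)/def2-SVP in the gas phase, in electronic energy, between the minima at the two ends of the path. The third is a reaction energy of -50.9 kcal/mol at M06-2X/def2-TZVP//B3LYP-D3(BJ)/def2-SVP in the gas phase, in electronic energy, between the minima at the two ends of the path. The calculation closes the series with a reaction energy of -57.5 kcal/mol at ωB97X-D/def2-SVP//B3LYP-D3(BJ)/def2-SVP in the gas phase, in electronic energy, between the minima at the two ends of the path.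

Set against the geometry's own level, how far does each barrier stand from it? Taking the levels in the same sequence, with B3LYP-D3(BJ)/def2-SVP as the reference, B3LYP/6-31G(d)//B3LYP-D3(BJ)/def2-SVP gives a barrier, counted from the complex of the two partners, that is 2.5 kcal/mol higher, in electronic energy in the gas phase. Next, with B3LYP-D3(BJ)/def2-SVP as the reference, M06-2X/6-31G(d)//B3LYP-D3(BJ)/def2-SVP moves the barrier, counted from the complex of the two partners, by no more than 0.2 kcal/mol, in electronic energy in the gas phase: the two values count as about the same. For the third single point, with B3LYP-D3(BJ)/def2-SVP as the reference, M06-2X/def2-TZVP//B3LYP-D3(BJ)/def2-SVP gives a barrier, counted from the complex of the two partners, that is 2.7 kcal/mol higher, in electronic energy in the gas phase. And for the remaining one, with B3LYP-D3(BJ)/def2-SVP as the reference, ωB97X-D/def2-SVP//B3LYP-D3(BJ)/def2-SVP gives a barrier, counted from the complex of the two partners, that is 2.7 kcal/mol higher, in electronic energy in the gas phase.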